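`CC(C)=[C:1]1[O:8][C:6](=O)[C@H:4]1c1ccoc1`

An isopropylidene group on C1, a ring carbonyl at C6 and a furan ring on C4 stand on the atoms that react in `CC(C)=[C:1]1[O:8][C:6](=O)[C@H:4]1c1ccoc1>>CC(C)=[C:1]=[O:8].O=[C:6]=[CH:4]c1ccoc1`. The step drawn here, read from left to right, is a [2+2] cycloreversion of a 4-alkylidene beta-lactone to two ketenes.

The reactant holds a four-membered ring of three carbons and one oxygen, joined in the sequence C1, O8, C6, C4 and closed by the bond from C4 back to C1. C1 is bonded to O8 and to C4, and it carries a double bond to a carbon outside the ring; that outer carbon bears two methyl groups. O8 is the ring oxygen of the lactone, with one single bond to C1 and one to C6. C6 is the carbonyl carbon, with a double bond to an oxygen outside the ring and single bonds to O8 and C4. C4 is the saturated ring atom: it bears one hydrogen and the furan ring, and it is the stereocentre of the molecule. The furan is attached to C4 through a ring carbon one atom removed from the furan oxygen. None of its atoms carries a label, and neither do the methyl groups.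

All four bonds of the ring change. C4-C1 breaks and C6-O8 breaks; these two bonds lie on opposite sides of the ring and share no atom. C4-C6 rises to a double bond, and O8-C1 rises to a double bond. The products are two separate ketenes, and the ring is gone. In one, C1 bears a double bond to O8 as well as its double bond to the carbon with the two methyl groups. In the other, C4 bears a double bond to C6 alongside its hydrogen and the furan ring, and C6 has double bonds on both sides, to C4 and to its carbonyl oxygen.

Both barriers count from the reactant at its lowest located minimum, at B3LYP-D3(BJ)/def2-SVP, with geometries and harmonic frequencies of that level, as an ideal gas at 298.15 K and 1 atm; in this class one molecule passes through the saddle point. From electronic to Gibbs free energy a barrier adds three changes: zero-point energy, thermal enthalpy, and entropy times minus the temperature. 52.0 kcal/mol in electronic energy, 49.0 kcal/mol in free energy: a correction of -3.0 kcal/mol. By itself the entropy term is -0.3 kcal/mol: on one molecule's way to the saddle point, translation and nearly all rotation stay as they were. Four in five of 55 counted reactions of the class show a correction from -3.7 kcal/mol to -2.8 kcal/mol, median -3.2 kcal/mol; here it lies inside that range. Among these reactions a correction of -3.2 kcal/mol brought the electronic barrier to the one in free energy, within a margin of 0.5 kcal/mol, in at least four cases in five. For this reaction the median correction gives 48.8 kcal/mol, the computed barrier 49.0 kcal/mol: a gap of 0.2 kcal/mol, inside the margin.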